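Question: for the fragmentation `C[O:8][CH2:9][NH:7][C:6]#N>>[NH:7]=[CH2:9].C[O:8][C:6]#N`, say from the structures which bonds must change, then follow the computed path from the reactant end to the product end and give the height of the barrier.

Answer. In `C[O:8][CH2:9][NH:7][C:6]#N` the methylene carbon C9 stands between two heteroatoms. On one side is the ether oxygen O8, which also carries a methyl group. On the other side is N7, which bears one hydrogen and the cyano carbon C6. The products are the imine `[NH:7]=[CH2:9]` and `C[O:8][C:6]#N`, in which the cyano group sits on oxygen. Reading the two sides against each other, O8-C6 forms, N7-C6 breaks and C9-O8 breaks, while C9-N7 rises to a double bond. The four reacting atoms O8, C9, N7 and C6 make up a ring of four atoms at the transition state.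

What would one expect from the structures alone? The forecaster reasoned that C6 is the electrophilic centre and that the lone pairs of O8 would attack it across the small ring. It thought that this attack would develop at the outset, so that O8-C6 would change before C9-O8. The forecaster pictured the nitrogen lone pair of N7 then pushing toward C9 and expelling O8. It therefore expected an addition-like portion and then a fragmentation-like portion, which it judged to be two stages. The forecaster argued that the small ring and the bending of the nitrile would cost energy, and it thought that N7 would help by stabilising positive character at C9. With one bond partly made and another partly broken, the saddle point should in its view lie midway between the two ends.

Now the calculation. Two conventions apply throughout: the bond orders are of Wiberg's kind, in the IAO basis, and what follows is electronic energy at B3LYP-D3(BJ)/def2-SVP in the gas phase wherever nothing else is named, with each barrier counted from the minimum at the reactant end of the path.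

Look at the ring at the reactant end of the stretch, where the distance from O8 to C6 is the thing to check: 1% into the stretch of the path in which the bonds change, the electronic energy at B3LYP-D3(BJ)/def2-SVP in the gas phase stands at 26.1 kcal/mol above the minimum at the reactant end of the path; O8-C6 is 2.21 Å long (bond order 0.05), N7-C6 is 1.36 Å long (1.13), C9-O8 is 1.48 Å long (0.93).

Where does the top of the path lie? In the calculation, the transition state lies at 37% of the stretch of the path in which the bonds change. On its position: the blind forecast that the transition state would be central holds: judged by how far the bond changes have come, the transition state is central.

Do the bonds change one after the other? For the bond that leaves the methylene carbon, C9-O8 reaches half of its change at 29% of the stretch of the path in which the bonds change. For the new bond to the cyano carbon, O8-C6 reaches half of its change at 45% of that stretch. As for the sequence, the blind forecast that O8-C6 would change before C9-O8 along the path does not hold: along the path O8-C6 lags behind C9-O8. For the two breaking bonds, along the path C9-O8 changes before N7-C6. The blind forecast that the path would run in two stages does not hold: the path runs in one stage.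

What remains is the product end, where the question is how the two fragments stand to each other: 99% into the stretch of the path in which the bonds change, the electronic energy at B3LYP-D3(BJ)/def2-SVP in the gas phase stands at 36.6 kcal/mol above the minimum at the reactant end of the path; O8-C6 is 1.31 Å long (bond order 1.12), N7-C6 is 2.22 Å long (0.12), C9-O8 is 2.88 Å long (0.01).

How high is the top? The path itself has a barrier in electronic energy above the minimum at the reactant end of the path at B3LYP-D3(BJ)/def2-SVP in the gas phase that comes to 74.8 kcal/mol. A single-point energy on the same geometries yields a barrier in electronic energy above the minimum at the reactant end of the path at ωB97M-V/def2-TZVP//B3LYP-D3(BJ)/def2-SVP in the gas phase that comes to 77.9 kcal/mol. Regarding the height, the blind forecast of 44.0 kcal/mol for the barrier in electronic energy above the minimum at the reactant end of the path at B3LYP-D3(BJ)/def2-SVP in the gas phase lies 30.8 kcal/mol under the calculated value.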